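Student: What does it take for the radical carbon in this molecule to close onto its allyl group?

Tutor: Which carbon of the double bond does the radical carbon bond to, and how high is the barrier to that bond? Look at the drawing: `c1(cccc(c1)F)/C=C/c1o[c:4]c(c(=O)c1)OC[CH:2]=[CH2:3]>>C1Oc2c(cc(o[c:4]2[C@@H:2]1[CH2:3])/C=C/c1cc(F)ccc1)=O`

C4 is the ring carbon with the unpaired electron. On one side it is bonded to the ring oxygen, whose other neighbour carries the fluorophenyl vinyl chain. On its other side lies the ring carbon with the allyl ether. Trace that chain outward: oxygen, a methylene group, C2, then the terminal C3. Read left to right, the step is a five-membered ring closure by an aryl radical onto an allyl group. The new bond is C2-C4, and C3-C2 falls to a single bond. In the product, the unpaired electron is on C3, a methylene carbon outside the new ring.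

How close do C2 and C4 come at the saddle point, and what does the double bond look like there? The computed structure has C2-C4 measuring 2.32 Å at the saddle, beside a C3-C2 separation of 1.34 Å in the transition state. And the two outer structures? For the double bond, the calculation gives C3-C2 measuring 1.32 Å at the start of the path. On the other side stand C3-C2 measuring 1.48 Å at the product end and C2-C4 measuring 1.51 Å at the product end.

Now the energies: values are gas-phase free energy (Grimme's treatment of low modes, at 298 K and 1 atm), measured from the starting minimum. Both geometries and energies were computed with a neural network potential, OrbMol v2. How high is the climb? Closing the ring faces a barrier of 3.3 kcal/mol. And the step as a whole? It comes out with a -32.1 kcal/mol reaction energy, from one end of the path to the other. The path began from a single starting conformer. The potential stands in for ωB97M-V/def2-TZVPD.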